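Which bonds have to be made and which broken in `C[c:10]1[n:8][cH:9][cH:5][n:2][n:1]1.C[C:7](C1CC1)=[CH2:3]>>C[C@:10]12[N:8]=[CH:9][C@H:5]([N:2]=[N:1]1)[CH2:3][C@@:7]2(C)C1CC1`? As drawn, from left to right, this step is a Diels-Alder reaction of an azine with an alkene.

Two bonds form, C10-C7 and C5-C3, and none breaks. Every atom of the two reactants stays in the product.

What does the azine bring to these bonds? It is a six-membered ring of three nitrogen atoms and three carbon atoms. N1 and N2 are neighbours, and N8 lies between C10 and C9. C10 lies between N1 and N8 and carries a methyl group. C5 lies between N2 and C9 and carries one hydrogen, and C9 also carries one hydrogen. C10 and C5 stand opposite each other in the ring.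

What does the alkene bring? Its double bond is C7-C3. C3 is a methylene end with two hydrogens. C7 carries a methyl group and a cyclopropyl group, and it has no hydrogen.

Which atom meets which? C10 meets C7, so each new bond end at that pair carries a methyl group and no hydrogen. C5, with its one hydrogen, meets the methylene end C3.

What becomes of the remaining bonds? C7-C3 drops to a single bond. C10-N1 and N2-C5 drop to a single bond on the arc through the two neighbouring nitrogens, where N1-N2 rises to a double bond. C10-N8 and C9-C5 drop to a single bond on the other arc, where N8-C9 rises to a double bond.

What is new in the product? It is a bicycle with C10 and C5 as bridgehead atoms, linked by three bridges of two atoms each: N1 and N2, N8 and C9, C7 and C3. C10 now bears its methyl group and three ring bonds, C5 its hydrogen and three ring bonds, and C7 is a ring carbon bearing the methyl and cyclopropyl groups.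

Gas phase, electronic energies, barriers from the separated molecules; the geometries come from B3LYP-D3(BJ)/def2-SVP. -12.1 kcal/mol: by so much this step's barrier moves from B3LYP/def2-SVP, 30.5 kcal/mol, to B3LYP-D3(BJ)/def2-SVP, 18.4 kcal/mol. Its class, 221 steps computed alike, has a median of -10.9 kcal/mol for that change, with eight of ten from -12.2 kcal/mol to -9.5 kcal/mol: this step lies inside that span. Add the class's median to a barrier at B3LYP/def2-SVP: in eight of ten or more of these steps the sum lay within 1.4 kcal/mol of the barrier at B3LYP-D3(BJ)/def2-SVP; on a next step of the class allow for as much. This step's own sum, 19.6 kcal/mol, misses its barrier at B3LYP-D3(BJ)/def2-SVP by 1.2 kcal/mol: within the allowance.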